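The forecaster thought first of what the two ends of this chain would do. Left of the arrow stands the chain, right of it the ring: `COC(=O)[C:9]([C:2](C(C)C)=[CH2:7])=[N+:6]=[N-:1]>>COC(=O)[C:9]1=[C:2](C(C)C)[CH2:7][N:1]=[N:6]1`.

The step drawn here, read from left to right, is a 1,5-electrocyclisation of a vinyldiazo compound to a 3H-pyrazole.

C9 carries the ester group and the diazo group, whose terminal nitrogen is N1. C2 carries the isopropyl group and a double bond to the methylene carbon C7. The product carries a five-membered ring. C7-N1 is the new bond, C7-C2 and C9-N6 drop to single bonds and C2-C9 rises to a double bond.

How high should the climb be? The forecaster reasoned that the ester group on C9 would pull electron density onto the diazo carbon (strictly, the pull runs from the nitrogens through that carbon and into the ester). It argued that this would steady the starting compound and weaken the nucleophilic character of N1, which should push the barrier up. The unsubstituted C7 was thought to be the most favourable case for the approach of the nitrogen, and the chain should pay little to turn into a closing loop. The forecaster reasoned that the closure would build up no charge separation beyond what the diazo group already carries. The forecaster concluded that the step would be thermally accessible yet not spontaneous.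

How long should the new bond be at the saddle point? The forecaster pictured C7-N1 as still stretched beyond its final length. It reasoned that the bond would also be short enough for the pi systems to communicate.

And where should the saddle point lie? The forecaster reasoned that a product more stable than the reactant would put it roughly midway, neither very early nor very late.

Now the calculation, beginning with the nature of the path. The saddle point carries a single imaginary frequency of 504i cm-1. The path has a single stage.

Next comes the climb itself. The level is ωB97M-V/def2-TZVP//B3LYP-D3(BJ)/def2-SVP in the gas phase and the energies are given in electronic energy, unless something else is named; a barrier is counted from the minimum at the reactant end of the path. The surrounding medium is the first thing to try. Going from the gas phase to the SMD (solvation model based on density) continuum model of acetonitrile at B3LYP-D3(BJ)/def2-SVP, in electronic energy, moves the barrier, counted from the reactant at its lowest located minimum, by 0.9 kcal/mol, which counts as about the same. The other continuum model gives a companion figure. Going from the gas phase to the SMD (solvation model based on density) continuum model of toluene at B3LYP-D3(BJ)/def2-SVP, in electronic energy, moves the barrier, counted from the reactant at its lowest located minimum, by 0.5 kcal/mol, which counts as about the same. The choice of functional and basis set comes next. On the geometries optimised at B3LYP-D3(BJ)/def2-SVP, the saddle point's and those of the minima on both sides, the barrier in electronic energy above the minimum at the reactant end of the path in the gas phase comes to 25.6 kcal/mol at B3LYP-D3(BJ)/def2-SVP, 23.6 kcal/mol at B3LYP-D3(BJ)/6-31G(d), 25.8 kcal/mol at B3LYP-D3(BJ)/def2-TZVP, 28.0 kcal/mol at ωB97X-D/def2-TZVP and 27.2 kcal/mol at ωB97M-V/def2-TZVP. The blind forecast of 22.0 kcal/mol for the barrier in electronic energy above the minimum at the reactant end of the path at ωB97M-V/def2-TZVP//B3LYP-D3(BJ)/def2-SVP in the gas phase was 5.2 kcal/mol too low. The closure as a whole comes with a -11.3 kcal/mol reaction energy in electronic energy between the minima at the two ends of the path at ωB97M-V/def2-TZVP//B3LYP-D3(BJ)/def2-SVP in the gas phase.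

The new bond is the next matter. The path ends on C7-N1 at 1.47 Å at the product end of the path. The optimised structure of the transition state has C7-N1 at 2.16 Å at the transition state. The forecast of 2.12 Å for C7-N1 was 0.04 Å too short, which counts as a hit.

Where on the path does the saddle point lie? The bond orders are of Wiberg's kind, in the IAO basis and the charges are IAO charges, at B3LYP-D3(BJ)/def2-SVP. The forming bond shows a bond order of 0.45 for C7-N1 at the transition state. Around the chain stand a bond order of 1.33 for C2-C9, a bond order of 1.44 for C7-C2 and a bond order of 2.13 for N6-N1. C7-N1 has covered 41% of the way to its product bond order. The blind forecast that the transition state would be central holds: the saddle point is central.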